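Which bonds have to be made and broken between the labelled atoms in `N#C[C:8]([CH:9]=[CH2:2])=[CH2:7].C1CC1[CH:1]=[O:5]>>N#C[C:8]1=[CH:9][CH2:2][O:5][C@H:1](C2CC2)[CH2:7]1`, and what barrier does this step have? As drawn, from left to right, this step is a hetero-Diels-Alder reaction of a diene with a heterodienophile.

C7-C1 and C2-O5 are the two bonds to be made; no bond of the drawn structures breaks outright, and the other four changes are changes of bond order. The diene `N#C[C:8]([CH:9]=[CH2:2])=[CH2:7]` is a chain of four carbons, C2, C9, C8 and C7, with the double bonds C9-C2 and C7-C8 joined by the single bond C8-C9. Its two ends, C2 and C7, are methylene ends. C9 carries one hydrogen, and C8 carries the cyano group and no hydrogen. The heterodienophile `C1CC1[CH:1]=[O:5]` is an aldehyde: its carbonyl carbon C1 carries one hydrogen and a cyclopropyl ring, and O5 is the carbonyl oxygen, doubly bonded to C1. The methylene end C7 has to bond to the carbonyl carbon, and the methylene end C2 to the oxygen. C1-O5 drops to a single bond. C7-C8 drops to a single bond, and so does C9-C2. C8-C9 rises to a double bond. The product `N#C[C:8]1=[CH:9][CH2:2][O:5][C@H:1](C2CC2)[CH2:7]1` holds a new six-membered ring of five carbons and one oxygen, closed by the new bonds C7-C1 and C2-O5. The one carbon-carbon double bond of that ring is C8-C9, with the cyano group on C8. C1 now bears its hydrogen, the cyclopropyl ring, O5 and C7, and it is drawn as a stereocentre of one configuration.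

Gas phase, electronic energies, barriers from the separated molecules; the geometries come from B3LYP-D3(BJ)/def2-SVP. This step's barrier is 28.2 kcal/mol at M06-2X/def2-TZVP and 28.3 kcal/mol at ωB97M-V/def2-TZVP: it moves by +0.1 kcal/mol. Its class, 638 steps computed alike, has a median of -0.2 kcal/mol for that change, with eight of ten from -1.2 kcal/mol to +0.8 kcal/mol: this step lies inside that span. The class's median move, -0.2 kcal/mol, is small: what counts on a next step of this class computed alike is the allowance: the barrier at M06-2X/def2-TZVP with the median added came within 1.0 kcal/mol of the barrier at ωB97M-V/def2-TZVP in eight of ten or more of these steps. For this step too the sum came within the allowance: 28.0 kcal/mol, 0.3 kcal/mol from its barrier at ωB97M-V/def2-TZVP.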